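For the rearrangement `C=[C:5]=[N:3][N:2](N)[CH3:9]>>C=[C:5](/[N:3]=[N:2]/N)[CH3:9]`, how high is the barrier above the reactant, and what kind of transition state, judged by its position between the two sides, does the step have? Give the answer in the following convention. The RGD1 data set reports no path followed from this saddle point at a DFT level; it assigned the saddle point to this reaction with a trained classifier. The saddle point and the energies are the set's: electronic energies at B3LYP-D3/TZVP in the gas phase, each side as the set optimised it. Ours, at B3LYP-D3(BJ)/def2-SVP on the set's geometries, are the bond orders (Wiberg, IAO basis) and the IAO charges.

Read the structures as drawn. In the reactant the methyl carbon C9 is bonded to N2, which also carries an amino group and is joined to N3 by a single bond. N3 is doubly bonded to C5, and C5 is doubly bonded to a terminal methylene carbon. In the product the methyl group sits on C5, and the amino group remains on N2. So C9-C5 forms and C9-N2 breaks. Between the same two pictures N2-N3 rises to a double bond and N3-C5 drops to a single bond. The reacting atoms C9, N2, N3 and C5 form a ring of four atoms at the transition state, and the product is one molecule.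

Where does the methyl carbon stand between its two partners at the saddle point? The optimised structure has lengths of 2.30 Å for C9-C5 and 2.18 Å for C9-N2 at the transition state. How much bonding do these contacts hold? The analysis assigns a bond order of 0.37 for C9-C5 and a bond order of 0.41 for C9-N2. How far has each bond come? On the shares of change: C9-C5 has made 35% of its change in bond order, and C9-N2 has made 59% of its change in bond order. What does the pair amount to as a mean? In the calculation, the two forming and breaking bonds have made 47% of their change in bond order on average. What position does that give? On this count, this is a central transition state.

How high is the climb? The calculation finds a 66.1 kcal/mol barrier above the reactant. How do the two sides compare in energy? The computed energies yield a reaction energy that comes to -28.2 kcal/mol. For the way back there is a 94.3 kcal/mol reverse barrier above the product.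

The answer: a barrier of 66.1 kcal/mol above the reactant at B3LYP-D3/TZVP; a central transition state.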